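Nothing in the bonding changes in either step: every bond present at the start is present at the end, and the two ends are drawn alike. Here is the pair: `c1c(F)c[cH:7][c:9](-[n:1]2[n:8]cc3[c:5]2[n:3]ccc3-c2cncnc2N)[c:10]1[C:6](F)(F)[F:2]`, which I call case A, and `c1(Nc2c3[c:16]([cH:12]nn2)[n:13](-[c:11]2[cH:19]ccc[c:14]2[Cl:15])[n:18]c3)c(ccc(C(=O)NC2CC2)c1)Cl`, which I call case B. In each the step is a rotation about the bond between two aromatic rings, through the plane. In both, the moving bond joins a nitrogen of a five-membered ring, itself fused to a six-membered ring, to a carbon of a benzene ring. A neural network potential named OrbMol v2 gave coordinates and energies. Each molecule also carries an arm on its fused six-membered ring. In case A the arm is a ring with two nitrogens and an amino group. In case B, where the fused ring holds two adjacent nitrogens, it is a nitrogen-linked benzene ring with a chlorine and a cyclopropyl amide. I leave both arms aside for now and keep to the axis.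

The drawings part at two spots: the group the benzene ring carries beside the axis, and the atom bonded to the fusion carbon. In case A, C5 is bonded to N3, a ring nitrogen with no hydrogen on it; in case B, C16 is bonded to a ring carbon that carries H12. I read each case in one order, from the atoms beside the axis to the passing atoms, the ring planes, the contacts, and then the bond and angles. The three points are called before the turn, at the transition state and after the turn.

Case A comes first. Next to the axis of case A, N8 is bare, C5 belongs to a fused ring, C7 bears a hydrogen and C10 bears a trifluoromethyl group. A fluorine sits on the benzene ring opposite the axis. Going through the plane brings C5 of case A past C7 and N8 past C10. At the saddle point the angle between the two ring planes of case A comes to 0°; it is about 65° before the turn and about 60° after the turn. The torsion angle C5-N1-C9-C10 of case A measures 180° at the transition state. On the edge where C5 of case A faces C7, the closest contact at the transition state is N3···H7 at 2.10 Å. On the edge where N8 of case A faces C10, the closest contact at the transition state is N8···F2 at 2.67 Å. The angle C5-N1-C9 of case A is 127° before the turn, 130° at the transition state and 127° after the turn. N1-C9 of case A stays at 1.42 Å throughout. C10-C6 of case A turns as well on the way, and the torsion C9-C10-C6-F2 of case A is 62° at the saddle. The potential approximates ωB97M-V in def2-TZVPD.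

Now case B, read in the same order. Of the four atoms beside the axis of case B, C16 belongs to a fused ring, N18 is bare, C14 bears a chlorine and C19 bears a hydrogen. Going through the plane brings C16 of case B past C19 and N18 past C14. At the transition state the angle between the two ring planes of case B comes to 1°; it is about 65° before the turn and about 70° after the turn. At the transition state the torsion angle C16-N13-C11-C14 of case B comes to 178°. Where C16 of case B passes C19, H12···H19 closes to 1.73 Å in the transition state. Where N18 of case B passes C14, the nearest approach is N18···Cl15 at 2.83 Å. N13-C11 of case B reads 1.43 Å at the saddle, against 1.42 Å before the turn and 1.42 Å after the turn. The angle N13-C11-C19 of case B is 119° before the turn, 118° at the transition state and 119° after the turn. Each molecule has a single computed saddle point here, and others may exist.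

Now the energies, with both cases on one footing. Gas-phase electronic energy is meant, measured from the first minimum. The two paths cross a saddle point 5.6 kcal/mol above the start for case A and a saddle point 11.2 kcal/mol above the start for case B. A single starting conformer stands behind each barrier. End minus start of case A is 0.1 kcal/mol, too little to call one the lower. The second minimum of case B sits 1.0 kcal/mol above the first. From that second minimum the path meets a barrier of 10.2 kcal/mol for the way back of case B. The barrier of case B is 5.6 kcal/mol higher than that of case A. Set that figure beside the contacts at C5 and C16 and the groups on C10 and C14, and bring the two arms back into view. These are different molecules, so a gap in barrier need not come from the axis alone.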